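`CC(C)=[C:6]=[O:4].O=[C:3]=[CH:2]Br`

Two bonds have to be made here, C2-C6 and C3-O4, and you can read both off the reaction as drawn for the bromo member: `CC(C)=[C:6]=[O:4].O=[C:3]=[CH:2]Br>>CC(C)=[C:6]1[O:4][C:3](=O)[C@H:2]1Br`. Does anything have to break? Nothing breaks outright. C2-C3 drops to a single bond. C6-O4 drops to a single bond as well. What comes out is `CC(C)=C1OC(=O)[C@H]1Br`, a molecule with a four-membered ring.

Now look at the one change. The molecule `CC(C)=C=O` stays as it is in both reactions. Its counterpart carries a bromo group on C2 in `O=[C:3]=[CH:2]Br` and a 2-thienyl group on C2 in `O=[C:3]=[CH:2]c1cccs1`. Where does that group sit, relative to the reacting atoms? Directly on C2, an atom that gains a bond, and next to C3, which gains the other one. You now have two questions in front of you. What does the swap do to the barrier? And what does it do to each new bond at the transition state?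

Take the barrier to begin with. For all the energies that concern you here, read every energy as electronic energy at ωB97M-V/def2-TZVP on geometries from B3LYP-D3(BJ)/def2-SVP in the gas phase unless the sentence names something else, and every barrier as measured from the separated molecules. In the calculation, from the 2-thienyl member to the bromo member the barrier in electronic energy above the separated molecules at ωB97M-V/def2-TZVP//B3LYP-D3(BJ)/def2-SVP in the gas phase goes down by 2.3 kcal/mol, from 22.5 kcal/mol to 20.2 kcal/mol.

Now open up each transition state. For the atoms and bonds you are about to meet, the bond orders are of Wiberg's kind, in the IAO basis and the charges are IAO charges, at B3LYP-D3(BJ)/def2-SVP. Which bond do you look at first? The group sits on C2. The bond to ask about is C2-C6. In the optimised structures, C2-C6 at the transition state of the bromo member, 1.99 Å, is shorter than that bond at the transition state of the 2-thienyl member, 2.04 Å. Then comes C3-O4, at the carbon next to C2. Here, C3-O4 at the transition state of the bromo member, 2.14 Å, is longer than that bond at the transition state of the 2-thienyl member, 2.04 Å. Which of the two has come further in the bromo member? At the transition state of the bromo member, C3-O4 is less advanced than C2-C6. And where on the path do the two saddle points stand? The transition state is early in both members.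

What about the charge on the atom that carries the group? Here, the charge on C2 at the transition state of the 2-thienyl member, -0.28 e, is more positive than that at the transition state of the bromo member, -0.35 e. For the other reacting atoms, the two members are about the same in the charge on C3, the charge on C6 and the charge on O4, all at the transition state.

Where does each step end? For the two ends, the reaction energy in electronic energy between the separate, relaxed molecules of the two sides at ωB97M-V/def2-TZVP//B3LYP-D3(BJ)/def2-SVP in the gas phase for the bromo member, -36.6 kcal/mol, is lower than that for the 2-thienyl member, -33.4 kcal/mol. How do the barriers look at the level used for the geometries? The barrier in electronic energy above the separated molecules at B3LYP-D3(BJ)/def2-SVP in the gas phase for the bromo member, 17.9 kcal/mol, is lower than that for the 2-thienyl member, 20.4 kcal/mol.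

And the C3-O4 distance at the transition state, set beside the barrier?

In this pair the lower barrier in electronic energy above the separated molecules at ωB97M-V/def2-TZVP//B3LYP-D3(BJ)/def2-SVP in the gas phase goes with the longer C3-O4 distance at the transition state.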